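`c1ccc([C:2]#[N+:3][S-:7])cc1.C1CC1[CH:8]=[CH2:1]`

Both reactions start from the same molecule, `[S-:7][N+:3]#[C:2]c1ccccc1`, in which C2 carries the phenyl ring and is bonded to N3, and N3 is bonded to S7, with a positive formal charge on N3 and a negative one on S7. Both also use the same two alkene carbons, the methylene end C1 and the substituted carbon C8. For the cyclopropyl member the reaction as drawn is `c1ccc([C:2]#[N+:3][S-:7])cc1.C1CC1[CH:8]=[CH2:1]>>c1ccc([C:2]2=[N:3][S:7][C@@H:8](C3CC3)[CH2:1]2)cc1`, and for the 4-bromophenyl member it is `c1ccc([C:2]#[N+:3][S-:7])cc1.Brc1ccc([CH:8]=[CH2:1])cc1>>Brc1ccc([C@H:8]2[S:7][N:3]=[C:2](c3ccccc3)[CH2:1]2)cc1`. In each, C2-C1 and S7-C8 form in the same step, and C1-C8 drops to a single bond. C2-N3 is drawn triple in the reactant and double in the product. The product is a five-membered ring holding one sulfur, one nitrogen and three carbons.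

What differs is the one group on C8. The cyclopropyl group is a three-membered carbon ring, and the 4-bromophenyl group is a benzene ring with bromine at the carbon para to the attachment. The group therefore sits directly on an atom that gains a bond, S7-C8, and C1 lies next to it. What does this exchange do to the barrier? What happens at S7, the atom that meets the changed carbon? How does C2-C1 compare between the members? And where does each step end?

Unless the sentence names something else, read every energy as electronic energy at ωB97M-V/def2-TZVP on geometries from B3LYP-D3(BJ)/def2-SVP in the gas phase and every barrier as measured from the separated molecules. For the barrier, going from the cyclopropyl member to the 4-bromophenyl member lowers the barrier in electronic energy above the separated molecules at ωB97M-V/def2-TZVP//B3LYP-D3(BJ)/def2-SVP in the gas phase by 1.7 kcal/mol, from 9.6 kcal/mol to 7.9 kcal/mol.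

Each transition state comes next. The charges are IAO charges and the bond orders are of Wiberg's kind, in the IAO basis, at B3LYP-D3(BJ)/def2-SVP. As for where each saddle point stands on the path, the transition state is early in both members. The changed group sits on C8, and the atom bonding to C8 is S7. The charge on S7 is the place to begin. In the calculation, the charge on S7 at the transition state of the cyclopropyl member, 0.00 e, is more negative than that at the transition state of the 4-bromophenyl member, 0.03 e. How far have the two forming bonds come, what charges stand on the three carbons, and how evenly do the bonds change? On these questions, the two members are about the same in the mean share of their change in bond order that the two forming bonds have made, the charge on C2, the charge on C1, the charge on C8 and the synchronicity, all at the transition state.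

At the end of the path stand the two ring products, `c1ccc(C2=NS[C@@H](C3CC3)C2)cc1` and `Brc1ccc([C@@H]2CC(c3ccccc3)=NS2)cc1`. For these two, the reaction energy in electronic energy between the separate, relaxed molecules of the two sides at ωB97M-V/def2-TZVP//B3LYP-D3(BJ)/def2-SVP in the gas phase for the 4-bromophenyl member, -50.7 kcal/mol, is higher than that for the cyclopropyl member, -52.0 kcal/mol. The final comparison returns to the barrier, now with the energies of the method that gave the geometries: the barrier in electronic energy above the separated molecules at B3LYP-D3(BJ)/def2-SVP in the gas phase for the cyclopropyl member, 4.6 kcal/mol, is higher than that for the 4-bromophenyl member, 2.7 kcal/mol.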